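In `C/[N:9]=[C:5](/C)[CH:7](C)[CH:4](O)[NH2:1]>>[H]/[N:1]=[CH:4]\O.C[NH:9]/[C:5](C)=[CH:7]\C`, N9-H1 forms. N1-H1 breaks, and C4-C7 breaks. In this step a hydrogen-nitrogen bond forms, a carbon-carbon bond breaks, a hydrogen-nitrogen bond breaks, a carbon-carbon single bond becomes a double bond, a carbon-nitrogen single bond becomes a double bond and a carbon-nitrogen double bond becomes a single bond; the steps of its class, steps that start from one molecule, taken from a public data set and computed anew, all share this pattern of bonds between the same elements. The sorting looks at the changing bonds and at which of them share an atom, at nothing beyond in the molecule; the members hold up to 10 non-hydrogen atoms. The reactant is one open-chain imine, with N9 doubly bonded to C5. Each of N9, C5 and C7 bears a methyl group. C5 is singly bonded to C7, which also carries one hydrogen and links the imine carbon to C4. C4 bears a hydroxyl group, one hydrogen and the amino nitrogen N1, and H1 is one of the two hydrogens on N1. H1 passes from N1 to N9, two nitrogens joined through C4, C7 and C5. Loss of C4-C7 splits the chain into two molecules. At the saddle point the reacting atoms N1, H1, N9, C5, C7 and C4 form a ring of six atoms. The product `[H]/[N:1]=[CH:4]\O` holds C4, with its hydroxyl group and one hydrogen, double-bonded to N1, which now bears one hydrogen. In the enamine `C/[CH:7]=[C:5](/C)[NH:9]C`, C5-N9 drops to a single bond, C5 is doubly bonded to C7, and N9 bears the former H1 as well as its methyl group. On geometries from B3LYP-D3(BJ)/def2-SVP throughout: electronic energies in the gas phase, with barriers from the minimum at the reactant end of the path. This step's barrier reads 44.5 kcal/mol at B3LYP-D3(BJ)/def2-SVP and 52.8 kcal/mol at ωB97M-V/def2-TZVP, a move by +8.3 kcal/mol. The class's own record, 46 steps computed alike: a median move of +7.7 kcal/mol, eight of ten from +5.1 kcal/mol to +9.6 kcal/mol: this step lies inside that span. A next step of this class computed alike: its barrier at B3LYP-D3(BJ)/def2-SVP plus the class's median, give or take 2.6 kcal/mol, is what to expect at ωB97M-V/def2-TZVP: it held in eight of ten or more of these steps. If nothing is added, this step's barrier at B3LYP-D3(BJ)/def2-SVP is 8.3 kcal/mol off the one at ωB97M-V/def2-TZVP; the class's median added gives a sum of 52.2 kcal/mol, 0.6 kcal/mol away: within the allowance. This step is one of the 46 steps counted.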